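`[N-:9]=[N+:6]=[O:3].C/[CH:4]=[CH:2]\CC#N>>C[C@@H:4]1[N:9]=[N:6][O:3][C@@H:2]1CC#N`

`[N-:9]=[N+:6]=[O:3].CC(C)(C)O/[CH:2]=[CH:4]\C>>CC(C)(C)O[C@@H:2]1[O:3][N:6]=[N:9][C@@H:4]1C`

As drawn, from left to right, either reaction is a 1,3-dipolar cycloaddition of nitrous oxide to an alkene.

Both the cyanomethyl member and the tert-butoxy member start from the same small molecule, nitrous oxide, a chain of three atoms: terminal nitrogen N9 with a formal minus charge, central nitrogen N6 with a formal plus charge, and oxygen O3. The partner in each case is an alkene with the double bond C2-C4. C4 carries a methyl group in both, and the two groups on the alkene are drawn on the same side of the double bond. In both reactions two bonds form: O3-C2 and N9-C4. O3-N6 drops to a single bond, C2-C4 drops to a single bond, and no bond breaks as drawn. The one group that is changed sits on C2, an atom that takes one of the new bonds. In the cyanomethyl member, C2 carries a methylene carbon joined to a cyano group. In the tert-butoxy member, C2 carries an oxygen joined to a carbon with three methyl groups. Each product is a five-membered ring of O3, N6, N9, C4 and C2, with N6 double-bonded to N9, methyl on C4 and the changed group on C2.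

No structure is optimised anew for the other kind of energy: geometries and harmonic frequencies are those of B3LYP-D3(BJ)/def2-SVP; the level B3LYP-D3(BJ)/def2-SVP and the gas phase apply to every barrier here; either member's barrier starts from the separated molecules; which barrier is the lower is said only for gaps over 1.0 kcal/mol; the free energies are for 298.15 K, each molecule taken as an ideal gas at 1 atm; from two separated molecules a barrier in free energy also counts the free motion that is lost when the two move as one at the saddle point, which the electronic energy leaves out.

The cyanomethyl member's barrier stands at 23.3 kcal/mol and the tert-butoxy member's at 19.2 kcal/mol in electronic energy: the two lie 4.1 kcal/mol apart, and the tert-butoxy member has the lower barrier.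

In free energy the calculation gives 35.7 kcal/mol for the cyanomethyl member and 32.0 kcal/mol for the tert-butoxy member; between the two lies a gap of 3.7 kcal/mol, the tert-butoxy member being the lower.

From electronic energy to free energy the cyanomethyl member's barrier moves by +12.4 kcal/mol and the tert-butoxy member's by +12.8 kcal/mol; the gap, the tert-butoxy member's barrier less the cyanomethyl member's, goes from -4.1 kcal/mol to -3.7 kcal/mol: a move of 0.4 kcal/mol.

Over 214 counted pairs, made of 201 reactions of this class, the sizes of the moves have these medians: 12.1 kcal/mol for a barrier, 0.3 kcal/mol for a gap; for eight of ten gaps the move is 0.7 kcal/mol or less; among the 120 pairs with a called gap in electronic energy the order is the same in free energy for 103, the other way round for none and too close to call for 17; this pair is one of those counted.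

Where a further pair of the class comes in, the gap in free energy is estimated as the gap in electronic energy, plus or minus 0.7 kcal/mol in eight cases of ten; a single barrier is another matter: its median move, 12.1 kcal/mol, is at least twice the gap's, 0.3 kcal/mol; these numbers leave aside how near the harmonic treatment comes to the truth.

With 0.4 kcal/mol, the move of this pair's gap lies within the allowance of 0.7 kcal/mol; the order of the two holds, with the tert-butoxy member the lower in electronic energy as in free energy.

How often such an estimate holds was counted on some computed cases of the class; for further cases it may hold less often.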